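A: Start from the reactant as drawn, `[H]/[N:7]=[c:2]1\[o:8]o[cH:3][c:1]1N`. It is a five-membered ring holding two neighbouring oxygens and three carbons. C2 carries the exocyclic imine nitrogen N7 and is bonded to the ring oxygen O8. C1 carries an amino group and stands between C2 and C3. C3 bears a hydrogen and is bonded to the other ring oxygen.

B: And the product?

A: `N[C:1]([CH:3]1O[O:8]1)=[C:2]=[NH:7]`. C3 now sits in a three-membered ring with both oxygens, and that ring hangs on C1. The chain C1, C2, N7 is drawn with two cumulated double bonds, and the amino group stays on C1.

B: Then which bonds have to change?

A: C2-O8 breaks and C3-O8 forms, so O8 moves from one carbon to the other while the bond between the two oxygens stays. At the saddle point the reacting atoms form a ring of four atoms: C1, C2, C3 and O8.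

B: Before any energy, what is the convention?

A: For everything that comes, the level is B3LYP-D3(BJ)/def2-SVP in the gas phase and the energies are given in electronic energy, unless something else is named; a barrier is counted from the minimum at the reactant end of the path.

B: How high is the saddle point there, and where does the product end lie?

A: The optimised structures yield a 77.5 kcal/mol barrier in electronic energy above the minimum at the reactant end of the path at B3LYP-D3(BJ)/def2-SVP in the gas phase. For the two ends of the path the calculation finds a 44.9 kcal/mol reaction energy in electronic energy between the minima at the two ends of the path at B3LYP-D3(BJ)/def2-SVP in the gas phase.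

B: What does the dispersion term contribute to that barrier?

A: Single points with the term switched off give a 77.2 kcal/mol barrier in electronic energy above the minimum at the reactant end of the path at B3LYP/def2-SVP//B3LYP-D3(BJ)/def2-SVP in the gas phase. Put as a shift, at B3LYP-D3(BJ)/def2-SVP, in electronic energy, the D3(BJ) dispersion term moves the barrier, counted from the minimum at the reactant end of the path, by 0.3 kcal/mol, which counts as about the same. The reaction energy there comes out as a 44.2 kcal/mol reaction energy in electronic energy between the minima at the two ends of the path at B3LYP/def2-SVP//B3LYP-D3(BJ)/def2-SVP in the gas phase.

B: And the remaining level, which differs in basis set as well?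

A: Its single points put a 40.1 kcal/mol reaction energy in electronic energy between the minima at the two ends of the path at M06-2X/def2-TZVP//B3LYP-D3(BJ)/def2-SVP in the gas phase between the ends and an 81.2 kcal/mol barrier in electronic energy above the minimum at the reactant end of the path at M06-2X/def2-TZVP//B3LYP-D3(BJ)/def2-SVP in the gas phase before the saddle point.

B: How does that stand against the geometry's own level?

A: For this saddle point, in electronic energy in the gas phase, the change from B3LYP-D3(BJ)/def2-SVP to M06-2X/def2-TZVP//B3LYP-D3(BJ)/def2-SVP raises the barrier, counted from the minimum at the reactant end of the path, by 3.7 kcal/mol.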